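The groups on the reacting atoms can be read straight from the drawing: `FC(F)(F)/[CH:1]=[CH:3]/[CH:8]=[CH2:4].O=C1OCC[C:6]1=[CH2:7]>>O=C1OCC[C@:6]12[C@@H:1](C(F)(F)F)[CH:3]=[CH:8][CH2:4][CH2:7]2`. A trifluoromethyl group sits on C1, one end of the chain of four carbons C1, C3, C8 and C4; the other end, C4, is a methylene end. In the other molecule C6 carries the carbonyl carbon of a five-membered ring that contains an ester group, and C7 is a methylene end outside this ring. The step drawn here, read from left to right, is a Diels-Alder reaction.

Two bonds form, C4-C7 and C1-C6, and a six-membered carbon ring closes, with C6 shared between it and the five-membered ring. In the same step C3-C1 drops to a single bond, C4-C8 drops to a single bond and C7-C6 drops to a single bond, while C8-C3 rises to a double bond. The saddle point on this path is exo, and at it the reacting atoms form a ring of six atoms.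

The saddle point and the minima on both sides were optimised at B3LYP-D3(BJ)/def2-SVP in gas phase; each other level named here is a single point on those geometries. How high is the barrier at each level, what reaction energy goes with it, and how far does each level stand from the geometry's own? The discussion stays with this one saddle point. Unless something else is named, barriers are counted from the separated molecules and given in electronic energy, in the gas phase, at B3LYP-D3(BJ)/def2-SVP.

The geometry's own level gives a barrier of 10.5 kcal/mol at B3LYP-D3(BJ)/def2-SVP in the gas phase, in electronic energy, above the separated molecules. The basis set stays in place for the next single point, which comes to a barrier of 22.1 kcal/mol at B3LYP/def2-SVP//B3LYP-D3(BJ)/def2-SVP in the gas phase, in electronic energy, above the separated molecules. Keeping the functional of the geometry's own level and changing its basis set, the calculation arrives at a barrier of 9.6 kcal/mol at B3LYP-D3(BJ)/6-31G(d)//B3LYP-D3(BJ)/def2-SVP in the gas phase, in electronic energy, above the separated molecules. A new functional on the original basis set yields a barrier of 14.7 kcal/mol at ωB97X-D/def2-SVP//B3LYP-D3(BJ)/def2-SVP in the gas phase, in electronic energy, above the separated molecules. The remaining single point, with a new functional and a new basis set, yields a barrier of 18.9 kcal/mol at ωB97M-V/def2-TZVP//B3LYP-D3(BJ)/def2-SVP in the gas phase, in electronic energy, above the separated molecules.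

Now the energy of the whole reaction, with the levels in the same order. The geometry's own level returns a -47.3 kcal/mol reaction energy at B3LYP-D3(BJ)/def2-SVP in the gas phase, in electronic energy, between the separate, relaxed molecules of the two sides. Next stands a -35.6 kcal/mol reaction energy at B3LYP/def2-SVP//B3LYP-D3(BJ)/def2-SVP in the gas phase, in electronic energy, between the separate, relaxed molecules of the two sides. The change of basis set brings a -46.9 kcal/mol reaction energy at B3LYP-D3(BJ)/6-31G(d)//B3LYP-D3(BJ)/def2-SVP in the gas phase, in electronic energy, between the separate, relaxed molecules of the two sides. The calculation then has a -55.3 kcal/mol reaction energy at ωB97X-D/def2-SVP//B3LYP-D3(BJ)/def2-SVP in the gas phase, in electronic energy, between the separate, relaxed molecules of the two sides. The remaining entry is a -47.6 kcal/mol reaction energy at ωB97M-V/def2-TZVP//B3LYP-D3(BJ)/def2-SVP in the gas phase, in electronic energy, between the separate, relaxed molecules of the two sides.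

What separates each single-point barrier from the one at the geometry's own level? On the shared basis set, set against B3LYP-D3(BJ)/def2-SVP, B3LYP/def2-SVP//B3LYP-D3(BJ)/def2-SVP raises the barrier, counted from the separated molecules, by 11.6 kcal/mol; both barriers are in electronic energy in the gas phase. With the basis set changed, set against B3LYP-D3(BJ)/def2-SVP, B3LYP-D3(BJ)/6-31G(d)//B3LYP-D3(BJ)/def2-SVP moves the barrier, counted from the separated molecules, by 0.9 kcal/mol: the two values count as about the same; both barriers are in electronic energy in the gas phase. Turning to the next functional, set against B3LYP-D3(BJ)/def2-SVP, ωB97X-D/def2-SVP//B3LYP-D3(BJ)/def2-SVP raises the barrier, counted from the separated molecules, by 4.2 kcal/mol; both barriers are in electronic energy in the gas phase. Lastly, set against B3LYP-D3(BJ)/def2-SVP, ωB97M-V/def2-TZVP//B3LYP-D3(BJ)/def2-SVP raises the barrier, counted from the separated molecules, by 8.4 kcal/mol; both barriers are in electronic energy in the gas phase.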